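Start with what sits on the reacting atoms in `C[C:2](=[CH2:9])[C:3](F)=[CH2:8].CCC/[CH:5]=[N:1]/C>>CCC[C@H:5]1[CH2:8][C:3](F)=[C:2](C)[CH2:9][N:1]1C`. C2 carries a methyl group and C3 carries a fluorine, while C8 and C9 are the two methylene ends. On the other partner, C5 bears a propyl chain and N1 bears a methyl group.

As drawn, from left to right, this step is a hetero-Diels-Alder reaction of a diene with a heterodienophile.

Which bonds must form? C8-C5 and C9-N1 form, and a ring of six atoms closes. In the drawn product, C3-C2 rises to a double bond, while C8-C3, C2-C9 and C5-N1 each drop to a single bond. The transition state of this path is endo.

What would you expect from the structures alone? The forecaster reasoned that a neutral carbon-nitrogen double bond with no acceptor on nitrogen would be a weak dienophile. It reasoned that neither the methyl group nor the fluorine would activate C8 or C9 strongly. The forecaster judged the polarity match of the two partners to be poor, and it inferred its figure for the barrier from that. For the reaction energy, the forecaster reasoned that two pi bonds would be traded for two new sigma bonds. It expected the reaction to release energy clearly. It thought the release would be smaller than in an all-carbon case because the carbon-nitrogen pi bond would be strong relative to the single bond gained.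

So how high is the barrier? For what comes next, here the level is ωB97M-V/def2-TZVP//B3LYP-D3(BJ)/def2-SVP in the gas phase, energies are told in electronic energy and a barrier is measured from the separated molecules, save where something else is named. The calculation gives a barrier of 26.7 kcal/mol above the separated molecules, in electronic energy at ωB97M-V/def2-TZVP//B3LYP-D3(BJ)/def2-SVP in the gas phase. The blind forecast of 28.0 kcal/mol for the barrier in electronic energy above the separated molecules at ωB97M-V/def2-TZVP//B3LYP-D3(BJ)/def2-SVP in the gas phase was 1.3 kcal/mol too high, which counts as a hit.

From where do you count? The two partners also form a complex, and counting from that minimum you get a barrier of 28.7 kcal/mol above the complex of the two partners, in electronic energy at ωB97M-V/def2-TZVP//B3LYP-D3(BJ)/def2-SVP in the gas phase. How far apart do the two zeros lie at the level that gave the geometries? Counted from the complex of the two partners the barrier in electronic energy at B3LYP-D3(BJ)/def2-SVP in the gas phase is 2.8 kcal/mol higher than counted from the separated molecules. The depth of the complex is no sharp number here: in a double-zeta basis close partners borrow each other's basis functions, and that lowers both the complex and the transition state by a few kcal/mol against the separated molecules.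

Now keep the geometries and change the level. Side by side, the barrier in electronic energy above the separated molecules in the gas phase, always with the saddle point and the minima on both sides as optimised at B3LYP-D3(BJ)/def2-SVP, comes to 20.5 kcal/mol at B3LYP-D3(BJ)/def2-SVP, 24.7 kcal/mol at M06-2X/6-311+G(d,p), 21.4 kcal/mol at PBE0-D3(BJ)/def2-TZVP, 23.8 kcal/mol at ωB97X-D/def2-SVP and 26.7 kcal/mol at ωB97M-V/def2-TZVP. Take the shifts one at a time. Going from B3LYP-D3(BJ)/def2-SVP to M06-2X/6-311+G(d,p)//B3LYP-D3(BJ)/def2-SVP, in electronic energy in the gas phase, raises the barrier, counted from the separated molecules, by 4.2 kcal/mol. In the same way, going from B3LYP-D3(BJ)/def2-SVP to ωB97X-D/def2-SVP//B3LYP-D3(BJ)/def2-SVP, in electronic energy in the gas phase, raises the barrier, counted from the separated molecules, by 3.3 kcal/mol. Next, going from B3LYP-D3(BJ)/def2-SVP to PBE0-D3(BJ)/def2-TZVP//B3LYP-D3(BJ)/def2-SVP, in electronic energy in the gas phase, moves the barrier, counted from the separated molecules, by 0.9 kcal/mol: the two values count as about the same.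

Where does the step lead? The path ends with a -31.5 kcal/mol reaction energy between the minima at the two ends of the path, in electronic energy at ωB97M-V/def2-TZVP//B3LYP-D3(BJ)/def2-SVP in the gas phase. Its two minima also show a -30.9 kcal/mol reaction energy between the minima at the two ends of the path, in electronic energy at B3LYP-D3(BJ)/def2-SVP in the gas phase. The two sides have a -33.6 kcal/mol reaction energy between the separate, relaxed molecules of the two sides, in electronic energy at ωB97M-V/def2-TZVP//B3LYP-D3(BJ)/def2-SVP in the gas phase. The blind forecast of -31.0 kcal/mol for the reaction energy in electronic energy between the separate, relaxed molecules of the two sides at ωB97M-V/def2-TZVP//B3LYP-D3(BJ)/def2-SVP in the gas phase was 2.6 kcal/mol too high.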